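What does the barrier of the step below come to at the level of its geometry, and how far does that number differ at other levels of theory on the same saddle point?

On the alkyne `COC(=O)C[C:6]#[C:1]C` the two triple-bonded carbons bear different groups: C1 carries a methyl group, and C6 carries a methylene group that leads on to the ester group. In `[N-:9]=[N+:5]=[O:2]` the chain runs O2, N5, N9, with a formal positive charge on N5 and a formal negative charge on N9; O2 and N9 are its two ends. The step as drawn is `[N-:9]=[N+:5]=[O:2].COC(=O)C[C:6]#[C:1]C>>COC(=O)C[c:6]1[n:9][n:5][o:2][c:1]1C`. As drawn, from left to right, this step is a 1,3-dipolar cycloaddition of nitrous oxide to an alkyne.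

Reading the two sides against each other, O2 forms a new bond to C1 and N9 forms a new bond to C6, so a ring closes. The methyl group stays on C1, now beside O2, and the methylene group stays on C6, now beside N9, with the ester group untouched at its end. C1-C6, the triple bond of the alkyne, stands inside that ring in the product, and O2-N5 and N5-N9 stand in it too.

The saddle point of this step and the minima on both sides were optimised at B3LYP-D3(BJ)/def2-SVP. At that saddle point the reacting atoms form a ring of five atoms. Every other level in this answer is a single point on those optimised structures. Three things are open. How high does the barrier stand at the level of the geometry? What does each single-point level do to that barrier, one basis set after another and one functional after another? And what reaction energy belongs to each level?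

For all that comes, the level is B3LYP-D3(BJ)/def2-SVP in the gas phase, the energies are given in electronic energy and a barrier is counted from the separated molecules, unless something else is named.

The shifts come first. The first level to ask about shares its functional with the level of the geometry and carries another basis set, and with B3LYP-D3(BJ)/def2-SVP as the reference, B3LYP-D3(BJ)/def2-TZVP//B3LYP-D3(BJ)/def2-SVP gives a barrier, counted from the separated molecules, that is 3.2 kcal/mol higher, in electronic energy in the gas phase. The next two levels share a second functional and differ in the basis set. For the first of them, with B3LYP-D3(BJ)/def2-SVP as the reference, M06-2X/6-311+G(d,p)//B3LYP-D3(BJ)/def2-SVP gives a barrier, counted from the separated molecules, that is 5.8 kcal/mol higher, in electronic energy in the gas phase. For the second, with B3LYP-D3(BJ)/def2-SVP as the reference, M06-2X/def2-TZVP//B3LYP-D3(BJ)/def2-SVP gives a barrier, counted from the separated molecules, that is 9.0 kcal/mol higher, in electronic energy in the gas phase. The remaining level brings a third functional, and with B3LYP-D3(BJ)/def2-SVP as the reference, ωB97X-D/def2-TZVP//B3LYP-D3(BJ)/def2-SVP gives a barrier, counted from the separated molecules, that is 8.5 kcal/mol higher, in electronic energy in the gas phase.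

Now the barriers themselves, in the same order of levels, with the level of the geometry in front: the barrier in electronic energy above the separated molecules in the gas phase, always with the saddle point and the minima on both sides as optimised at B3LYP-D3(BJ)/def2-SVP, comes to 22.7 kcal/mol at B3LYP-D3(BJ)/def2-SVP, 25.9 kcal/mol at B3LYP-D3(BJ)/def2-TZVP, 28.5 kcal/mol at M06-2X/6-311+G(d,p), 31.7 kcal/mol at M06-2X/def2-TZVP and 31.2 kcal/mol at ωB97X-D/def2-TZVP.

The other end of the path is the product. For the optimised minima the calculation starts from a reaction energy that comes to -47.1 kcal/mol between the separate, relaxed molecules of the two sides, in electronic energy at B3LYP-D3(BJ)/def2-SVP in the gas phase. The first single point brings a reaction energy that comes to -41.2 kcal/mol between the separate, relaxed molecules of the two sides, in electronic energy at B3LYP-D3(BJ)/def2-TZVP//B3LYP-D3(BJ)/def2-SVP in the gas phase. The next one brings a reaction energy that comes to -47.1 kcal/mol between the separate, relaxed molecules of the two sides, in electronic energy at M06-2X/6-311+G(d,p)//B3LYP-D3(BJ)/def2-SVP in the gas phase. Then comes a reaction energy that comes to -43.9 kcal/mol between the separate, relaxed molecules of the two sides, in electronic energy at M06-2X/def2-TZVP//B3LYP-D3(BJ)/def2-SVP in the gas phase. The remaining level brings a reaction energy that comes to -44.8 kcal/mol between the separate, relaxed molecules of the two sides, in electronic energy at ωB97X-D/def2-TZVP//B3LYP-D3(BJ)/def2-SVP in the gas phase.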